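The reactant is an open chain built on one nitrogen atom that carries three carbon substituents: a methylene carbanion, an ethyl group, and a hydroxy-substituted carbon joined by cumulated double bonds to a protonated carbonyl end. The whole step is `[CH2-][N:1](C(O)=[C:4]=[OH+])[CH2:2]C>>C=[N:1]/C(O)=[C:4](/O)[CH2:2]C`. The ethyl group migrates from nitrogen to carbon: C2-N1 breaks and C2-C4 forms.

Reactant end of the path, transition state, product end: in that order, the Wiberg orders (IAO basis, at B3LYP-D3(BJ)/def2-SVP) of the bonds that change: C2-C4 0.02, 0.39, 1.02; C2-N1 0.93, 0.37, 0.01. C2 is the methylene carbon of the ethyl group, held by the nitrogen on the reactant side and by the central carbon of the cumulated unit on the product side, and of the bonds that form or break, C2-N1, which breaks, has come furthest at the transition state, 60% of its change in bond order, and C2-C4, which forms, least, 37%. The synchronicity at the transition state is 0.77: it is counted over the bonds that form or break (C2-C4 and C2-N1), and 1 would mean that all of them have gone through the same share of their change in bond order.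

Atom by atom, the IAO charge, at B3LYP-D3(BJ)/def2-SVP, in e at the reactant end of the path, the transition state, the product end: N1 0.05, -0.11, -0.25; C2 -0.13, -0.09, -0.25; C4 -0.17, -0.05, 0.22. N1 is the nitrogen flanked by the anionic methylene group and the hydroxy-bearing carbon, and it is drawn as an imine nitrogen in the product; among the labelled atoms N1 has become more negative by 0.16 e on the way to the transition state, more than any other. C4 is the carbon that sits between the hydroxy-bearing carbon and the protonated oxygen, and in the product it is an alkene carbon with a hydroxy group and the ethyl group attached; among the labelled atoms C4 has become more positive by 0.12 e on the way to the transition state, more than any other. Most of the shift in charge on the labelled atoms comes after the transition state. For the passage of the ethyl group from N1 to C4 the calculation gives a barrier in electronic energy above the minimum at the reactant end of the path at ωB97M-V/def2-TZVP//B3LYP-D3(BJ)/def2-SVP in the gas phase that comes to 46.2 kcal/mol.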